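`O=[C:8](C[CH:10](O)[CH:6]=O)[OH:9]`

What can be read off the drawing before any energy is asked for? The starting molecule `O=[CH:6][CH:10](C[C:8](O)=[O:3])[OH:2]` carries three oxygen-bearing groups on a short chain. C10 bears the hydroxyl group with O2 and H2, and it is bonded to the formyl carbon C6. A methylene group links C10 to the carboxyl carbon C8, which holds the carbonyl oxygen O3 and, in the labelling of path 2, the hydroxyl oxygen O9.

Which bonds does each path touch? On path 1, written `O=[CH:6][CH:10](C[C:8](O)=[O:3])[OH:2]>>O=[CH:6][C:8](O)(C[CH:10]=[O:2])[OH:3]`, C6-C10 breaks and C8-C6 forms, while O2-H2 breaks and O3-H2 forms. The reacting atoms form a ring of six atoms at the transition state. On path 2, written `O=[C:8](C[CH:10](O)[CH:6]=O)[OH:9]>>O=[C:8]1C[CH:10]1O.O=[CH:6][OH:9]`, C10-C6 breaks and C6-O9 forms, while C8-O9 breaks and C10-C8 forms. There the reacting atoms form a ring of four atoms at the transition state. The products are `O=C1CC1O` and `O=CO`.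

What would one say from the structures alone? The forecaster reasoned that the six-membered loop would let the migrating carbon and the migrating proton move with reasonable angles. It reasoned that the four-membered loop would force sharp angles at every centre, and that closing a three-membered ketone should add to the price. The forecaster expected that path 1 would have the lower barrier.

An energy convention has to be fixed before that can be checked: energies are given in electronic energy at ωB97M-V/def2-TZVP//B3LYP-D3(BJ)/def2-SVP in the gas phase, unless something else is named, and a barrier is counted from the minimum at the reactant end of the path. On the ranking, the blind forecast that path 1 would have the lower barrier holds: the barrier in electronic energy above the minimum at the reactant end of the path at ωB97M-V/def2-TZVP//B3LYP-D3(BJ)/def2-SVP in the gas phase on path 2, 99.8 kcal/mol, is higher than that on path 1, 74.5 kcal/mol. For the size of the separation between the two, the blind forecast of 25.0 kcal/mol for the gap by which path 1 would lie below the other, both barriers taken in electronic energy above the minimum at the reactant end of the path at ωB97M-V/def2-TZVP//B3LYP-D3(BJ)/def2-SVP in the gas phase, came out 0.3 kcal/mol too small, which counts as a hit.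

How does the comparison read as a plain result? In the calculation, the barrier in electronic energy above the minimum at the reactant end of the path at ωB97M-V/def2-TZVP//B3LYP-D3(BJ)/def2-SVP in the gas phase of path 2 lies 25.3 kcal/mol above that of path 1.

What do the two saddle points look like? The optimised structure for the formyl shift has 2.20 Å for C8-C6 and 1.06 Å for O3-H2 and 2.12 Å for C6-C10 and 1.46 Å for O2-H2 at the transition state of path 1. The saddle point of path 2 shows 1.70 Å for C10-C8 and 1.63 Å for C6-O9 and 2.31 Å for C10-C6 and 1.61 Å for C8-O9 at the transition state of path 2.

Lengths alone do not tell how far a bond has changed, and a measure has to be agreed: by bond order is meant the Wiberg bond order in the IAO basis, at B3LYP-D3(BJ)/def2-SVP. For the proton transfer, O2-H2 has made 77% of its change in bond order at the transition state of path 1, and O3-H2 has made 76% of its change in bond order. For the new carbon-carbon contact, C8-C6 has made 32% of its change in bond order, and O2-H2 is further along than C8-C6 at the transition state of path 1. As a whole, the transition state of path 1 is late.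

And the four-membered array? Here C10-C6 has made 78% of its change in bond order at the transition state of path 2, while C8-O9 has made 47% of its change in bond order. Between these two, at the transition state of path 2, C10-C6 is further along than C8-O9. Overall, the transition state of path 2 is central.

Where do the product sides lie? Computed end to end, the reaction energy in electronic energy between the minima at the two ends of the path at ωB97M-V/def2-TZVP//B3LYP-D3(BJ)/def2-SVP in the gas phase on path 2, 48.3 kcal/mol, is higher than that on path 1, 19.5 kcal/mol.

What remains is the verdict between the barriers: path 1 is favoured over path 2, of the paths computed.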